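What happens in the step `C[CH:4]=[O:8].C/[N:1]=[CH:2]\N>>C[N:1]1[C@@H:4](C)[O:8][C@H:2]1N`, and how far apart do two kinds of calculation place its barrier?

N1-C4 and C2-O8 have to form, and C4-O8 and C2-N1 each drop to a single bond. The steps of one class all share one pattern of changing bonds between the same elements; in this step a carbon-nitrogen bond forms, a carbon-oxygen bond forms, a carbon-nitrogen double bond becomes a single bond and a carbon-oxygen double bond becomes a single bond; the members are steps that start from two molecules, taken from a public data set and computed anew. The sorting looks at the changing bonds and at which of them share an atom, at nothing beyond in the molecules; the members hold up to 9 non-hydrogen atoms.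

One molecule, `C[CH:4]=[O:8]`, is acetaldehyde: C4 is its carbonyl carbon, carrying a methyl group and a hydrogen, and O8 is its carbonyl oxygen. The other, `C/[N:1]=[CH:2]\N`, is an amidine: N1 carries a methyl group and is double-bonded to C2, and C2 carries a hydrogen and an amino group. Each end of one double bond meets an end of the other, nitrogen to carbon and oxygen to carbon. At the saddle point the reacting atoms form a ring of four atoms. The product, `C[C@H:4]1[O:8][C@@H:2](N)[N:1]1C`, has a new ring of four atoms, in which N1 and O8 each stand between C2 and C4. N1 bears the methyl group as its third substituent, C2 bears a hydrogen and the amino group, and C4 bears a methyl group and a hydrogen. C2 and C4 are drawn as stereocentres.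

Barriers from the separated molecules, in electronic energy, in the gas phase, on geometries optimised at B3LYP-D3(BJ)/def2-SVP. Between B3LYP-D3(BJ)/def2-SVP and ωB97M-V/def2-TZVP this step's barrier moves by -0.3 kcal/mol: from 25.8 kcal/mol to 25.5 kcal/mol. The 88 steps of its class computed alike show +1.0 kcal/mol in the median for that change, eight of ten between -0.4 kcal/mol and +2.4 kcal/mol: this step lies inside that span. Here the allowance outweighs the class's median move, +1.0 kcal/mol; for a next step computed alike expect the barrier at ωB97M-V/def2-TZVP within 1.4 kcal/mol of its barrier at B3LYP-D3(BJ)/def2-SVP plus the class's median: in the class itself that held for eight of ten or more of the steps. Taken as it is, this step's barrier at B3LYP-D3(BJ)/def2-SVP misses the one at ωB97M-V/def2-TZVP by 0.3 kcal/mol; with the median added it reads 26.8 kcal/mol and misses by 1.3 kcal/mol: within the allowance; on this step the median added makes the miss larger, not smaller. This step is itself among the 88 steps counted.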